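How high is the barrier of the step `O=C(N)c1c2nc([nH]c2ccc1)[C@H](C)[N:9](C1CCCCC1)CCC[CH2:2][Br:8]>>NC(=O)c1c2nc([nH]c2ccc1)[C@H](C)[N+:9]1(CCC[CH2:2]1)C1CCCCC1.[Br-:8]`, and how long are N9-C2 and C2-Br8 at its transition state?

The forecaster pictured the lone pair of N9 attacking C2 from the side away from bromine. It expected a neutral molecule to become a separated cation and anion. The forecaster argued that only attraction within the developing ion pair would repay that separation of charge. It reasoned that the short tether should bend the angle at C2 away from straight and add a small cost. The forecaster thought that the groups on N9 would be squeezed as that nitrogen became four-coordinate, and it judged that this would raise the barrier. The benzimidazole substituent was thought to weaken N9 slightly as a nucleophile. Working the other way, the forecaster reasoned that the ring N-H could swing toward the departing bromide. It expected that contact and the nearby ammonium centre to offset much of the penalty. For the geometry, the forecaster reasoned that the cost of separating charge would favour a product-like saddle point. The carbon-bromine bond should then be strongly stretched, and the bond from N9 to C2 should be fairly advanced.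

The drawn reactant is one neutral molecule with an open four-carbon chain that ends in bromine. The drawn product has a five-membered ring around a positively charged nitrogen, and bromide stands apart as an anion. The reaction is a cyclisation in which an amine drives out bromide from its own chain. N9-C2 forms and C2-Br8 breaks.

The neural network potential OrbMol v2 supplied both geometries and energies. Gas-phase electronic energy is meant, counted from the minimum at the start of the path, unless noted.

How high is the step? The computation shows a 26.6 kcal/mol barrier. The blind guess of 25.0 kcal/mol for the barrier lies 1.6 kcal/mol under the calculated value. The energy balance of the step is a reaction energy that comes to 6.2 kcal/mol from one end of the path to the other, where the products lie together as an ion pair. The path began from a single starting conformer.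

Now the two bonds. The Wiberg bond orders are those of GFN2-xTB. How far have they changed at the saddle point? The computed structure carries a bond order of 0.35 for N9-C2 in the transition structure beside a bond order of 0.51 for C2-Br8.

The new ring bond comes next, where the optimised structures have N9-C2 of length 1.53 Å at the path's product end and an N9-C2 distance of 2.02 Å at the transition state. The forecast of 2.05 Å for N9-C2 is 0.03 Å longer than the calculated value.

For the bond to bromine, the calculation returns C2-Br8 measuring 1.96 Å at the path's start and a C2-Br8 distance of 2.55 Å in the transition structure. The forecast of 2.60 Å for C2-Br8 is 0.05 Å longer than the calculated value. The potential stands in for ωB97M-V in def2-TZVPD. The uphill reaction energy belongs to the gas phase. A polar solvent stabilises the ammonium and bromide ions, and there such a ring closure runs downhill.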